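I start at the reactant end of the path, with the open chain exactly as drawn. The reaction is `CCO[C:9](/[CH:8]=[CH:4]\[CH:3]=[CH:2]\C)=[C:5]=O>>CCO[C:9]1=[CH:8][CH:4]=[CH:3][C@H:2](C)[C:5]1=O`. I read the left side atom by atom. C9 carries the ethoxy group. C9 is double-bonded to C5, and C5 is double-bonded to the oxygen, so these atoms make up the ketene unit. From C9 a chain runs through C8, C4 and C3 to C2, and C2 carries the methyl group. The chain has its double bonds at C8-C4 and C3-C2. Its single bonds are C9-C8 and C4-C3.

Now the right side. C5 and C2 are joined, so a ring closes. I count its atoms: C9, C8, C4, C3, C2 and C5, six in all. C5 keeps its oxygen as a ring carbonyl. C2 now holds a hydrogen and the methyl group, and it is drawn as a stereocentre. As drawn, from left to right, this step is a six-electron ring closure of a dienylketene to a cyclohexa-2,4-dienone.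

I list the drawn changes and commit to them. C5-C2 forms. C9-C8 rises to a double bond. C4-C3 rises to a double bond. C5-C9 drops to a single bond. C8-C4 drops to a single bond. C3-C2 drops to a single bond.

That settles the structures. What stays open is the energy along the path and the progress of the new bond. I fix my terms for both. By bond order is meant the Wiberg bond order in the IAO basis. The level is B3LYP-D3(BJ)/def2-SVP in the gas phase and the energies are given in electronic energy, unless something else is named; a barrier is counted from the minimum at the reactant end of the path.

The bond to look at is C5-C2. 25% into the stretch of the path in which the bonds change, the electronic energy at B3LYP-D3(BJ)/def2-SVP in the gas phase stands at 1.6 kcal/mol above the minimum at the reactant end of the path; C5-C2 is 2.37 Å long (bond order 0.18).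

Where does the transition state lie? The transition state lies at 28% of the stretch of the path in which the bonds change.

How high is the barrier? The calculation gives a barrier in electronic energy above the minimum at the reactant end of the path at B3LYP-D3(BJ)/def2-SVP in the gas phase that comes to 1.7 kcal/mol, and beside it stands a barrier in electronic energy above the minimum at the reactant end of the path at ωB97M-V/def2-TZVP//B3LYP-D3(BJ)/def2-SVP in the gas phase that comes to 4.5 kcal/mol.

How far has the bond change come at the transition state? Judged by how far the bond change has come at the transition state, 18% (under 40% early, over 60% late), the transition state is early; the per cent of the stretch says where it lies on the way, which is another measure. The path runs in one stage.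

Where does C5-C2 reach the midpoint of its change? C5-C2 reaches half of its change at 53% of the stretch of the path in which the bonds change.

I stay with the same bond, C5-C2, and move along to the closing part of the stretch. 98% into the stretch of the path in which the bonds change, the electronic energy at B3LYP-D3(BJ)/def2-SVP in the gas phase stands at 24.1 kcal/mol below the minimum at the reactant end of the path; C5-C2 is 1.62 Å long (bond order 0.90). At 98% of that stretch the path is not yet at its end: the energy there lies 10.9 kcal/mol above the minimum at the product end of the path. The whole step comes with a reaction energy of -35.0 kcal/mol in electronic energy between the minima at the two ends of the path at B3LYP-D3(BJ)/def2-SVP in the gas phase.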